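In `Fc1cccc([N:1]=[N+:7]=[N-:8])c1.[CH2:4]=[CH2:2]>>Fc1cccc([N:1]2[N:7]=[N:8][CH2:2][CH2:4]2)c1`, the bonds to be made are N1-C4 and N8-C2; N1-N7 drops to a single bond, and C4-C2 drops to a single bond. As drawn, from left to right, this step is a 1,3-dipolar cycloaddition of an azide to an alkene. The azide is a chain of three nitrogens on a benzene ring: N1 is bonded to a ring carbon, N7 in the middle of the chain bears the formal positive charge, and N8 at the terminal position bears the formal negative charge. A fluorine stands on the benzene ring, meta to the carbon that carries N1. The other molecule is ethene, in which C2 and C4 are joined by a double bond and each bear two hydrogens. Neither carbon bears a substituent. The drawn product carries no formal charge on any atom. In it, N1 has three single bonds, to the ring carbon of the fluorinated benzene ring, to N7 and to C4. Its five-membered ring runs N1, N7, N8, C2, C4, with two methylene groups side by side and one double bond, between N7 and N8.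

The level is B3LYP-D3(BJ)/def2-SVP throughout, and the kind of energy is electronic; every barrier is taken from the separated molecules; no structure was relaxed in a solvent model: each such model acts on the gas-phase geometries as they are. For this step the calculation gives a barrier of 12.8 kcal/mol in the gas phase and of 13.3 kcal/mol in a conductor-like polarizable continuum model of toluene: a change of +0.5 kcal/mol. In the class as counted, 759 steps, the median shift of the barrier is +0.9 kcal/mol; eight of ten lie between +0.4 kcal/mol and +1.6 kcal/mol; this step belongs to those counted and lies within that span. If a further step of this class is in question, its barrier in the gas phase plus 0.9 kcal/mol stands for the one in the conductor-like model of toluene; the margin on that is 0.7 kcal/mol (so far does the span reach from its median); the margin speaks of the shift alone and leaves open whether the continuum model is right; with 0.7 kcal/mol of margin on 0.9 kcal/mol, eight cases of ten share the sign of the shift, while its size runs from +0.4 kcal/mol to +1.6 kcal/mol. On the present step 12.8 kcal/mol plus 0.9 kcal/mol comes out at 13.7 kcal/mol; computed in the conductor-like model of toluene, the barrier is 13.3 kcal/mol, so that 0.4 kcal/mol lies between the two, inside the margin; without the 0.9 kcal/mol of the rule the gap is 0.5 kcal/mol.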